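`CN(C)C(=O)[C@H:6]1[CH2:3][C:2](=O)[N:1]1C`

The four bonds to watch are C3-C2, C6-N1, C3-C6 and N1-C2, the four sides of the ring in the reactant of `CN(C)C(=O)[C@H:6]1[CH2:3][C:2](=O)[N:1]1C>>CN(C)C(=O)[CH:6]=[CH2:3].C[N:1]=[C:2]=O`. The reactant is `CN(C)C(=O)[C@H]1CC(=O)N1C`, and the two products are `C=CC(=O)N(C)C` and `CN=C=O`. The step drawn here, read from left to right, is a [2+2] cycloreversion of a beta-lactam to an alkene and an isocyanate.

Read around the ring of the reactant, N1 is bonded to C2, C2 to C3, C3 to C6, and C6 back to N1, which closes a four-membered ring. C2 is the ring carbonyl carbon, and with N1 beside it the ring holds an amide linkage. N1 carries a methyl group, so the ring nitrogen bears no hydrogen. C3 is a methylene carbon, with two hydrogens and no other substituent. C6 carries one hydrogen and the dimethylamide group, attached through that group's carbonyl carbon, and it is the one stereocentre drawn in the reactant. Of the four reacting atoms, C3 alone bears nothing but hydrogen.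

Two bonds break in this step: C3-C2 and C6-N1. They lie opposite each other in the ring. No bond forms between atoms that are apart in the reactant. The other two ring bonds stay in place: C3-C6 rises to a double bond, and N1-C2 rises to a double bond. The ring therefore comes apart into two fragments of two ring atoms each.

One fragment holds C3 and C6. It is the alkene, with a terminal methylene at C3 and the dimethylamide group on C6, which keeps its hydrogen. C6 is no stereocentre in this product. The other fragment holds N1 and C2. It is methyl isocyanate: the methyl group stays on N1, and the oxygen stays on C2, which now has double bonds to both N1 and that oxygen. The methyl group and the dimethylamide group are carried along on their atoms, and no bond within either group is among those that change.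

The two breaking bonds are the ones to follow along the path. How far has each come at the saddle point, and where does that place stand among steps of the same class?

How far a bond has come means the share that it has made of its change in Wiberg bond order between the path's two ends; energies are electronic, at B3LYP-D3(BJ)/def2-SVP, in the gas phase, counted from the minimum at the reactant end of the path. The barrier comes to 53.7 kcal/mol, the reaction energy to +7.0 kcal/mol. At the saddle point C3-C2 measures 1.88 Å (bond order 0.46) and C6-N1 measures 2.29 Å (bond order 0.17). 66%: so far, on the mean, the two breaking bonds have come at the saddle point; over 34 steps of the class, computed alike, the median is 66%, and the middle eight tenths run from 55% to 66%: this step lies at the upper edge of that span. Cut in two at their median reaction energy, +13.8 kcal/mol, these steps part so: the less uphill half has its saddle points at a median of 62%, the other half at 66%: in this class the two halves do not part clearly; this step is of the less uphill half. Its class beside two others computed alike, in the order of their median reaction energies; each gives that median and the median of how far the bonds have come at the saddle points: 149 steps of the kind a 1,3-dipolar cycloaddition of a nitrile imine to an alkyne: -107.9 kcal/mol, 15%; 251 steps of the kind a [2+2] cycloaddition of two ketenes to a 4-alkylidene beta-lactone (the diketene type): -30.8 kcal/mol, 33%; this step's own class, 34 steps: +13.8 kcal/mol, 66%. Over the steps of this step's class the bond in C3-C2's place is the further along at the saddle point in 0 of every 100, the one in C6-N1's place in 94; in 6 the two are level or no call can be made; in this step C6-N1 is the further along.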